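Two molecules meet here. The azomethine ylide `C=C/[CH:2]=[N+:6](/C)[CH2-:1]` has a chain of three atoms, C2, N6 and C1, with a formal positive charge on N6 and a formal negative charge on C1. C2 carries a vinyl group and one hydrogen, N6 carries a methyl group, and C1 is a bare methylene end with two hydrogens. The alkyne `c1ccc([C:5]#[CH:4])nc1` has a terminal carbon, C4, that carries only a hydrogen, while C5 carries a pyridine ring, joined through the ring carbon next to the ring nitrogen.

Each end of the chain can bond to either end of the triple bond, and this gives a fork with two branches. On both branches two new carbon-carbon bonds form and a five-membered ring of C1, C2, N6, C4 and C5 closes. C2-N6 drops to a single bond, and the triple bond between C4 and C5 is left as a double bond. One path, the substituted carbon at substituted carbon path, is drawn `C=C/[CH:2]=[N+:6](/C)[CH2-:1].c1ccc([C:5]#[CH:4])nc1>>C=C[C@H:2]1[N:6](C)[CH2:1][CH:4]=[C:5]1c1ccccn1`. Here C2-C5 and C1-C4 are the new bonds, and the ring product `C=C[C@@H]1C(c2ccccn2)=CCN1C` has the vinyl-bearing and the pyridine-bearing ring atoms directly joined. The other path, the substituted carbon at unsubstituted carbon path, is drawn `C=C/[CH:2]=[N+:6](/C)[CH2-:1].c1ccc([C:5]#[CH:4])nc1>>C=C[C@@H:2]1[N:6](C)[CH2:1][C:5](c2ccccn2)=[CH:4]1`. There C2-C4 and C1-C5 are the new bonds, and in the ring product `C=C[C@H:2]1[CH:4]=[C:5](c2ccccn2)[CH2:1][N:6]1C` those two ring atoms are separated by C4.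

From the structures alone, the forecaster reasoned that the ylide would supply the filled orbital and the alkyne the empty one. It thought that the largest lobe of the empty orbital would sit on C4. To the forecaster, the vinyl group would spread the filled orbital over C2 and leave the larger lobe on C1. The forecaster mistakenly reasoned that orbital matching would therefore pair C1 with C5 and C2 with C4, though matching those larger lobes in fact pairs C1 with C4, and so C2 with C5. It argued that joining C2 to C5 would put two substituents on adjacent ring atoms in the transition state. Going by its mistaken orbital pairing, the forecaster judged that both lines of thought would point the same way. The forecaster expected that the substituted carbon at unsubstituted carbon path would have the lower barrier, and it guessed a definite size for the gap.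

The setting, unless another is named: electronic energy, ωB97M-V/def2-TZVP//B3LYP-D3(BJ)/def2-SVP, the gas phase, with a barrier measured from the separated molecules. On the order of the two barriers, the blind forecast that the substituted carbon at unsubstituted carbon path would have the lower barrier does not hold: the barrier in electronic energy above the separated molecules at ωB97M-V/def2-TZVP//B3LYP-D3(BJ)/def2-SVP in the gas phase on the substituted carbon at unsubstituted carbon path, -1.1 kcal/mol, is higher than that on the substituted carbon at substituted carbon path, -3.1 kcal/mol. The blind forecast of 2.5 kcal/mol for the gap by which the substituted carbon at unsubstituted carbon path would lie below the other, both barriers taken in electronic energy above the separated molecules at ωB97M-V/def2-TZVP//B3LYP-D3(BJ)/def2-SVP in the gas phase, came out 4.5 kcal/mol too large.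

The substituted carbon at substituted carbon path is favoured over the substituted carbon at unsubstituted carbon path, of the paths computed. In figures, the barrier in electronic energy above the separated molecules at ωB97M-V/def2-TZVP//B3LYP-D3(BJ)/def2-SVP in the gas phase of the substituted carbon at unsubstituted carbon path lies 2.0 kcal/mol above that of the substituted carbon at substituted carbon path.

The transition states come next, each with the reacting atoms in a ring of five. The charges are IAO charges and the bond orders are of Wiberg's kind, in the IAO basis, at B3LYP-D3(BJ)/def2-SVP. The transition state is early in both paths. At the saddle point of the path that joins the two substituted carbons, C2-C5 has made 7% of its change in bond order at the transition state of the substituted carbon at substituted carbon path, and C1-C4 has made 22% of its change in bond order. Put as a plain statement, at the transition state of the substituted carbon at substituted carbon path, C2-C5 is less advanced than C1-C4. Along the rival path, C2-C4 has made 24% of its change in bond order at the transition state of the substituted carbon at unsubstituted carbon path, and C1-C5 has made 18% of its change in bond order.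

The charges can be read atom by atom. On the ylide side, the two paths are about the same in the charge on C2 and the charge on C1, all at the transition state. The alkyne carbons carry charges of their own: the calculation has C5 with a charge of -0.06 e at the transition state of the substituted carbon at substituted carbon path beside C4 with a charge of -0.23 e. The rival saddle point has C5 with a charge of -0.08 e at the transition state of the substituted carbon at unsubstituted carbon path beside C4 with a charge of -0.23 e.

The ring products are the next question. For these two, the reaction energy in electronic energy between the separate, relaxed molecules of the two sides at ωB97M-V/def2-TZVP//B3LYP-D3(BJ)/def2-SVP in the gas phase on the substituted carbon at substituted carbon path, -85.2 kcal/mol, and that on the substituted carbon at unsubstituted carbon path, -85.7 kcal/mol, are about the same.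

A final comparison uses the energies of the geometry optimisation itself: the barrier in electronic energy above the separated molecules at B3LYP-D3(BJ)/def2-SVP in the gas phase on the substituted carbon at substituted carbon path, -8.7 kcal/mol, is lower than that on the substituted carbon at unsubstituted carbon path, -3.4 kcal/mol.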